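`C/[N+:7]([CH2-:5])=[CH:4]/C.CO[C:9]#[C:3]C>>CO[C:9]1=[C:3](C)[C@@H:4](C)[N:7](C)[CH2:5]1`

`C=C/[CH:4]=[N+:7](/C)[CH2-:5].CO[C:9]#[C:3]C>>C=C[C@@H:4]1[N:7](C)[CH2:5][C:9](OC)=[C:3]1C`

The pair shown is made of two reactions of a single class: from left to right as drawn, a 1,3-dipolar cycloaddition of an azomethine ylide to an alkyne each time.

The single change between the two structures is the group on C4: a methyl group in the methyl member, a vinyl group in the vinyl member. The left-hand side of each reaction holds two separate molecules. One is the azomethine ylide, in which N7 bears a positive formal charge and is double-bonded to C4, while the methylene end C5 bears a negative formal charge. The other is the alkyne, with a triple bond between C3, which carries a methyl group, and C9, which carries a methoxy group. The right-hand side of each reaction holds one neutral molecule, a five-membered ring of C3, C4, N7, C5 and C9. This ring has two bonds that the left-hand side lacks: C4-C3 and C5-C9. The double bond C4-N7 drops to a single bond, and the triple bond C3-C9 drops to a double bond. The changed group sits directly on an atom whose bonds change. On the left-hand side it is attached to C4 of the C4-N7 double bond. On the right-hand side it is attached to the ring atom C4, outside the ring.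

Right-hand side less left-hand side, taken between the separate, relaxed molecules of the two sides: that is either member's reaction energy; what is compared throughout is the reaction energy at B3LYP-D3(BJ)/def2-SVP in the gas phase; the four numbers rest on the structures optimised at B3LYP-D3(BJ)/def2-SVP, on which the harmonic frequencies are computed at the same level; lower means more negative or less positive, and a lower member is named only where the two differ by more than 1.0 kcal/mol; free energy is meant at 298.15 K, with each molecule as an ideal gas at 1 atm; a product that is one molecule has less free motion than the two reactants had, and only the free energy counts that loss of entropy.

In electronic energy the methyl member shows a reaction energy of -89.5 kcal/mol, the vinyl member one of -83.4 kcal/mol; the difference comes to 6.1 kcal/mol, and the lower value belongs to the methyl member.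

The reaction energies in free energy are -69.3 kcal/mol (the methyl member) and -63.9 kcal/mol (the vinyl member); the difference comes to 5.4 kcal/mol, and the lower value belongs to the methyl member.

Run the vinyl member's reaction forwards and the methyl member's backwards, on paper: the energy of that exchange is the vinyl member's reaction energy less the methyl member's.

On going from electronic energy to free energy the reaction energy of the methyl member shifts by +20.2 kcal/mol, the one of the vinyl member by +19.5 kcal/mol; the difference was +6.1 kcal/mol and becomes +5.4 kcal/mol: a change of 0.7 kcal/mol.

For this class the count runs over 545 pairs, which draw on 374 reactions: by size, reaction energies shift by 17.7 kcal/mol in the median and differences change by 0.7 kcal/mol; eight in ten differences change by no more than 1.6 kcal/mol; for the 468 pairs that can be ranked in electronic energy, the ranking in free energy is the same in 429, reversed in none and too close to call in 39; this pair was itself counted.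

For a pair of the class that was not counted, estimate the difference in free energy by the one in electronic energy; eight times out of ten the two lie within 1.6 kcal/mol; of the 468 ranked pairs the ranking survives in 429; for a single reaction energy the median shift is 17.7 kcal/mol, two times the difference's 0.7 kcal/mol or more; the 1.6 kcal/mol reflects how the differences scatter, not how accurate the harmonic treatment is.

In this pair the difference changes by 0.7 kcal/mol, within the rule's 1.6 kcal/mol; in electronic energy as in free energy, the lower reaction energy belongs to the methyl member.

How often such an estimate holds was counted on some computed cases of the class; for further cases it may hold less often.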